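First thought on seeing `F[C:8](/[CH:2]=[CH:6]/CCC[CH:1]=[CH2:3])=[CH2:9]>>F[C:8]1=[CH:2][C@H:6]2CCC[C@H:1]2[CH2:3][CH2:9]1`: an open chain is to become two fused rings.

As drawn, from left to right, this step is an intramolecular Diels-Alder reaction.

What has to be read off the drawing before anything else? The chain carries a fluorine on C8. That carbon stands in a four-carbon unit running C9, C8, C2, C6, with double bonds at C8-C9 and C6-C2. Three methylene groups link C6 to C1, and C1 carries the terminal double bond C1-C3. Two bonds form, C6-C1 and C9-C3. C8-C9, C6-C2 and C1-C3 each drop to a single bond, and C2-C8 rises to a double bond. The drawn product holds a five-membered ring fused to a six-membered ring, and the fluorine stays on a ring double bond.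

How high must the climb be? The forecaster judged the groups on the reacting atoms to be unactivated. It reasoned that the fluorine on C8 would perturb the diene only weakly. The barrier should then lie close to that of a plain diene adding to a plain alkene. Bending the short tether should add a further cost.

How long are the two new bonds at the top of that climb? The forecaster reasoned that the tether would hold C6 and C1 close. It expected C6-C1 to be the shorter forming bond. C9-C3 should be the longer one, since its two terminal carbons would be free to swing apart.

And what does the transition state look like? The forecaster inferred that both new bonds would still be long there. The old double bonds should be only modestly stretched. It expected an early transition state.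

Now the calculation, one question at a time. Does a true saddle point join the two ends? The structure located carries a single imaginary frequency of 515i cm-1, and along the path the bonds change in one stage. Its ring fusion is cis.

How are the energies to be read? Unless something else is named, an energy here is an electronic energy at ωB97M-V/def2-TZVP on geometries from B3LYP-D3(BJ)/def2-SVP in the gas phase and a barrier is counted from the reactant at its lowest located minimum.

What does the whole step deliver? Between its two ends the calculation places a reaction energy that comes to -37.3 kcal/mol between the reactant and the product, each at its lowest located minimum, in electronic energy at ωB97M-V/def2-TZVP//B3LYP-D3(BJ)/def2-SVP in the gas phase.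

Does a surrounding medium move the climb? The barrier, counted from the reactant at its lowest located minimum, moves by 0.4 kcal/mol on the way from the gas phase into the SMD (solvation model based on density) continuum model of acetonitrile, at B3LYP-D3(BJ)/def2-SVP, in electronic energy: the two values count as about the same.

How high is the climb itself, and how much does the answer rest on the method? One set of structures, the saddle point and the minima on both sides as optimised at B3LYP-D3(BJ)/def2-SVP, gives a barrier in electronic energy above the reactant at its lowest located minimum in the gas phase of 24.7 kcal/mol at B3LYP-D3(BJ)/def2-SVP, 24.5 kcal/mol at B3LYP-D3(BJ)/6-31G(d), 26.9 kcal/mol at B3LYP-D3(BJ)/def2-TZVP, 26.9 kcal/mol at M06-2X/6-31G(d) and 29.7 kcal/mol at ωB97M-V/def2-TZVP. The blind forecast of 27.0 kcal/mol for the barrier in electronic energy above the reactant at its lowest located minimum at ωB97M-V/def2-TZVP//B3LYP-D3(BJ)/def2-SVP in the gas phase came out 2.7 kcal/mol too low.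

Next come the two new bonds, each in turn. The optimised structure has a C6-C1 distance of 2.32 Å at the transition state, set against a C6-C1 distance of 1.55 Å at the product end of the path. The blind forecast of 2.15 Å for C6-C1 at the transition state came out 0.17 Å too short.

For the second new bond the calculation has a C9-C3 distance of 2.17 Å, set against a C9-C3 distance of 1.53 Å at the product end of the path. The blind forecast of 2.35 Å for C9-C3 at the transition state came out 0.18 Å too long.

Side by side, C9-C3 at the transition state, 2.17 Å, is shorter than C6-C1, 2.32 Å. The blind forecast that C6-C1 would be the shorter forming bond does not hold. What does the motion across the saddle point involve? Of the stretching of the two forming bonds in the imaginary mode, C9-C3 makes up 59%.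

Lengths alone leave open how far the electrons have moved, so a second measure is needed. Charges are IAO charges and bond orders are Wiberg bond orders in the IAO basis, at B3LYP-D3(BJ)/def2-SVP. In the four-carbon unit the saddle point has a C2-C8 bond order of 1.35 at the transition state and a C6-C2 bond order of 1.50. The remaining two bonds of the list stand at a C8-C9 bond order of 1.43 and a C1-C3 bond order of 1.52.

Has charge moved on the two terminal carbons? The calculation has a charge of -0.36 e on C9 at the reactant end of the path, beside a charge of -0.30 e on C9 at the transition state. The partner atom shows a charge of -0.29 e on C3 at the reactant end of the path, beside a charge of -0.26 e on C3 at the transition state.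

How far have the new bonds come? The saddle point has a C6-C1 bond order of 0.32 and a C9-C3 bond order of 0.41. C6-C1 stands at 32% of its change in bond order, and C9-C3 stands at 41% of its change in bond order. The two forming bonds have made 37% of their change in bond order on average. The blind forecast that the transition state would be early holds: this is an early transition state.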